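The forecaster thought first of a swap of two groups between neighbouring carbons. The reactant is `C[C@@H](CON)NN` and the product is `C[C@H](CNN)ON`. With labels on the reacting atoms the step is written `C[C@H:1]([NH:6]N)[CH2:8][O:4]N>>C[C@@H:1]([O:4]N)[CH2:8][NH:6]N`.

What the drawings show is plain enough. In the reactant C1 carries a methyl group and the hydrazine nitrogen N6, and the neighbouring methylene carbon C8 carries the oxygen O4, which has an amino group on its other side. In the product the two groups have changed places. C8-N6 forms and C1-O4 forms. C8-O4 breaks and C1-N6 breaks. The four reacting atoms C1, C8, N6 and O4 make up a ring of four at the transition state, and the product side is one molecule.

The forecaster reasoned that an exchange of this kind should be costly. It reasoned that two strong single bonds to carbon would have to be weakened at once. It thought that the four-membered arrangement would give poor overlap at each carbon. In the forecaster's view neither migrating group could offer an empty orbital or a double bond to pass electrons around the ring. The forecaster thought that the lone pairs on nitrogen and oxygen might give the migrating atoms some bridging character. It thought that the extra nitrogen on each group would weaken the bonds to carbon somewhat, and that the methyl group on C1 would help with positive character developing there. The forecaster judged that these effects would take only a small amount off the barrier.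

On the geometry, the forecaster argued from the likeness of the two sides. It reasoned that reactant and product should have almost the same bonding, differing only in which carbon bears the methyl group. The forecaster concluded that the saddle point should be close to symmetric, with both forming bonds stretched to about the same extent. It expected the forming carbon-oxygen contact to be a touch shorter than the forming carbon-nitrogen one, since it thought of oxygen as the smaller atom. With making and breaking expected to be about evenly developed, the forecaster pictured a central transition state.

Now the calculated geometry. The four-membered ring has C8-N6 at 1.66 Å and C1-O4 at 2.39 Å and C8-O4 at 2.24 Å and C1-N6 at 1.70 Å at the transition state. Among the two contacts to oxygen, C8-O4 at the transition state, 2.24 Å, is shorter than C1-O4, 2.39 Å.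

For the bonding a convention is needed: the bond orders are of Wiberg's kind, in the IAO basis and the charges are IAO charges, at B3LYP-D3(BJ)/def2-SVP on the data set's geometries. Among the forming bonds, the bond order of C1-O4 at the transition state, 0.14, is smaller than that of C8-N6, 0.68. Among the breaking bonds, the bond order of C8-O4 at the transition state, 0.18, is smaller than that of C1-N6, 0.63. On how far each forming bond has come: C8-N6 stands at 68% of its change in bond order at the transition state, and C1-O4 stands at 12% of its change in bond order. On the breaking bonds: C8-O4 stands at 84% of its change in bond order, and C1-N6 stands at 37% of its change in bond order. For the set of four, on average the four forming and breaking bonds stand at 50% of their change in bond order. The calculation also gives a synchronicity of 0.66 at the transition state. The charges put -0.68 e on O4 at the transition state and -0.21 e on N6, and the two carbons carry 0.07 e on C1 and -0.08 e on C8.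

What remains is the height of the barrier, and for that the convention is this: barriers are counted from the reactant as the data set optimised it on its own; unless something else is named they are given in electronic energy, in the gas phase, at B3LYP-D3/TZVP. Bond orders and charges are ours, at B3LYP-D3(BJ)/def2-SVP on the geometries of the RGD1 data set; the energies are that set's own, at B3LYP-D3/TZVP; the set assigned the saddle point to this reaction with a trained classifier, and it reports no path followed from it at a DFT level. For the forward step the calculation gives a barrier in electronic energy at B3LYP-D3/TZVP in the gas phase (above the reactant as the data set optimised it on its own) that comes to 76.2 kcal/mol. Between the two sides it gives a reaction energy of -0.4 kcal/mol in electronic energy at B3LYP-D3/TZVP in the gas phase (between the molecules of the two sides, each as the data set optimised it on its own). For the way back it gives a reverse barrier of 76.7 kcal/mol in electronic energy at B3LYP-D3/TZVP in the gas phase (above the product as the data set optimised it on its own).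

The verdicts can be taken item by item. On the barrier: the blind forecast of 58.0 kcal/mol for the barrier in electronic energy at B3LYP-D3/TZVP in the gas phase (above the reactant as the data set optimised it on its own) came out 18.2 kcal/mol too low. On the new bond from carbon to nitrogen: the blind forecast of 2.05 Å for C8-N6 at the transition state came out 0.39 Å too long. On the new bond from carbon to oxygen: the forecast of 1.98 Å for C1-O4 came out 0.41 Å too short. On the position of the saddle point: the blind forecast that the transition state would be central holds: the transition state is central.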